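In `CCC(=O)c1ccc([C:5]#[N+:8][S-:9])cc1.[CH:6]#[CH:2]>>CCC(=O)c1ccc(-[c:5]2[n:8][s:9][cH:2][cH:6]2)cc1` two bonds have to be made, C5-C6 and S9-C2, and none of the drawn bonds breaks: C5-N8 and C6-C2 stay as links between the same atoms, each drawn as a triple bond on the left and as a bond of a ring on the right. One partner is the nitrile sulfide `CCC(=O)c1ccc([C:5]#[N+:8][S-:9])cc1`, whose chain of three atoms runs from C5 through N8 to S9, with a formal positive charge on N8 and a formal negative charge on S9. C5 is bonded to a phenylene ring, and a propanoyl group stands para to it on that ring; no atom of that ring or of that group bears a label, and none of their bonds stands among those that change. The other partner is acetylene, `[CH:6]#[CH:2]`, with C6 and C2 at the two ends of its triple bond and one hydrogen on each.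

The two ends of the chain, C5 and S9, are the atoms that take up the two carbons of acetylene: C5 bonds to C6, and S9 bonds to C2. N8 receives no new partner; it keeps C5 and S9 as neighbours and ends up between them. Read along the ring of the product `CCC(=O)c1ccc(-[c:5]2[cH:6][cH:2][s:9][n:8]2)cc1`, the atoms run C5, N8, S9, C2, C6 and back to C5. The isothiazole ring of the product has five atoms: three carbons, one nitrogen and one sulfur. The formal charges of the nitrile sulfide are gone in the product, which is drawn with none. Each former acetylene carbon keeps its hydrogen, so the ring carries hydrogens on C6 and C2, and the phenylene ring hangs on the new ring at C5.

What remains to ask is how high the barrier to this step stands. Energies are electronic, at B3LYP-D3(BJ)/def2-SVP; the barrier is counted from the complex of the two partners; each number in a solvent rests on single points at the gas-phase geometries and is set against the gas phase; 0.5 kcal/mol or less counts as about the same. For this saddle point the calculation finds a barrier of 12.4 kcal/mol in the gas phase. In the conductor-like model acetonitrile raises the barrier by 0.4 kcal/mol and toluene raises it by 0.2 kcal/mol: both count as about the same as in the gas phase. In SMD acetonitrile raises the barrier by 0.1 kcal/mol and toluene raises it by 0.3 kcal/mol: both count as about the same as in the gas phase. The conductor-like model and SMD lie within 0.5 kcal/mol of each other in the barrier, for each solvent. Charges are IAO charges. The labelled atoms are C5, the carbon that bears the phenylene ring, N8 and S9 of the nitrile sulfide, and C6 and C2 of acetylene; at them C5-C6 and S9-C2 form, and C5-N8 and C6-C2 pass from triple bonds as drawn to bonds of the new ring. Signs aside, the labelled atoms bear about as much charge at the transition state as at the reactant end of the path. In every 100 steps computed alike whose labelled atoms bear about as much charge, signs aside, at the transition state, acetonitrile in the conductor-like model lowers the barrier in 46, raises it in 18 and leaves it about the same in 36: this step belongs to the 36 with about the same barrier; in SMD acetonitrile leaves this step's barrier about the same.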